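`[C:3](=[O:8])([C@H:2]1[CH2:7][N:1]([CH2:6][CH2:4][CH2:5]1)CC#CC(c1ccc(OC)cc1)(c1nccs1)c1ccc(OC)cc1)O`

The rings first: a piperidine ring, a thiazole ring and a pair of benzene rings, each benzene carrying a methoxy group opposite its link. The benzene pair and the thiazole, attached through its carbon between nitrogen and sulfur, all sit on a single quaternary carbon, and an alkyne plus a methylene tie that carbon to the piperidine nitrogen N1. Here is the whole thing: `[C:3](=[O:8])([C@H:2]1[CH2:7][N:1]([CH2:6][CH2:4][CH2:5]1)CC#CC(c1ccc(OC)cc1)(c1nccs1)c1ccc(OC)cc1)O`

The moving part is the piperidine ring itself, running C6, C4, C5, C2, C7 and back to N1, and C2 carries the carboxylic acid through its carbon C3. The step is a piperidine ring moving out of its chair. In the chair, C3 on C2 is equatorial. The neural network potential OrbMol v2 yielded both energies and geometries.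

The forecaster read the ring as a saturated carbocycle with N1 in place of a single carbon and took the cost of leaving the all-carbon chair as the starting point. It shaded both the barrier and the end form slightly below those parent values, reasoning that the shorter bonds to N1 made the torsions easier to distort (a mistake, as shorter bonds tend if anything to stiffen them) and that the lone pair, standing in for a hydrogen, removed some eclipsing strain. The forecaster set aside the long chain on N1, reasoning that its slim methylene and linear alkyne kept the bulky carbon far from the ring, and it expected the chain to stay pseudo-equatorial while N1 relaxed by adjusting its pyramidal shape along the path. It expected the acid carbon C3 to settle into a pseudo-equatorial or isoclinal position in the twist-boat with only mild added crowding. The local effect it weighed most was the acid's place a single carbon, C7, away from N1: ring twisting could bring the hydroxyl hydrogen toward the basic lone pair, and in the gas phase even a partial hydrogen bond would stabilise the end form. That contact could also ease the late part of the climb, it judged, though the transition state still carried most of the eclipsing strain. It committed to a barrier just under the parent value and a twist-boat somewhat beneath the parent figure too.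

Now the calculation. The ring sets out as a chair and ends as a twist-boat. The potential imitates ωB97M-V in def2-TZVPD. Keep an eye on the acid group during the step. A turn about C2-C3 comes with the motion. The sum of the three bond angles at N1 is about 345° in the chair, 343° at the saddle and about 340° in the twist-boat. Values are gas-phase electronic energy, measured from the starting form. The ring makes a climb of 9.4 kcal/mol to the saddle point. One initial conformer stands behind the barrier. Counted from the start, the final form is 3.2 kcal/mol higher. The twist-boat then faces a barrier of 6.2 kcal/mol for the way back. The forecast of 9.6 kcal/mol for the barrier was 0.2 kcal/mol too high. On end minus start the forecaster offered 4.6 kcal/mol, which is 1.4 kcal/mol too high. The step stops short of the opposite chair, which was left out.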